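Study notes on one step, written for later. The forecaster could see the structures, the bonds that change, the level, the medium and what was being asked. It could see no energy, no length, no bond order and no orbital level from the calculation.

The step as drawn: `F[C:9]F.CO[C:3]1=[CH:2]CCCC1=O>>CO[C@:3]12C(=O)CCC[C@H:2]1[C:9]2(F)F`. The step drawn here, read from left to right, is an addition of a singlet carbene to an alkene (cyclopropanation). Partner A is `F[C:9]F`, which bears C9, and partner B is `CO[C:3]1=[CH:2]CCCC1=O`, which bears C2 and C3.

Reading the drawing first. C9 carries two fluorines and nothing else. The other partner is a six-membered ring. C3 bears the methoxy group and is joined to the ketone carbon of that ring, while C2 carries one hydrogen and is joined to a ring methylene. Two bonds form, C9-C3 and C9-C2, and C3-C2 drops to a single bond. The product is drawn as a bicycle, a three-membered ring fused to the six-membered ring, with the two fluorines on the carbon that closes the small ring. In the product C3 is bonded to the methoxy oxygen, the ketone carbon, C2 and C9.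

Now the reasoning from those structures alone. The forecaster reasoned that oxygen lone-pair donation would make C2 the electron-rich end of the alkene. It reasoned that an electrophilic-leaning carbene should lean toward C2. The C9-C2 bond should therefore begin first, and C9-C3 should trail it well behind. Both forming bonds should be long at the transition state, with C9-C2 the shorter of the two. The forecaster argued that the carbonyl on C3 would pull density from the alkene and partly counter the methoxy group. It still expected a facile addition, because the alkene would be donor-substituted on balance. The forecaster judged the reaction to be strongly exothermic and partner A to be reactive, so the transition state should come early. It guessed one value for the barrier above the prereactive complex, and it guessed one length for each forming bond.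

Now the calculation, one item at a time, geometry first.

Take the new bond at C2: the saddle point has a C9-C2 distance of 2.02 Å at the transition state. The forecast of 2.10 Å for C9-C2 came out 0.08 Å too long, which counts as a hit. The optimised structure also has a C9-C3 distance of 2.57 Å, and on that distance, the forecast of 2.60 Å for C9-C3 came out 0.03 Å too long, which counts as a hit. For scale, the path ends with a C9-C2 distance of 1.48 Å at the product end of the path and a C9-C3 distance of 1.51 Å.

Lengths alone leave open how much bonding is there. A note on terms: charges are IAO charges and bond orders are Wiberg bond orders in the IAO basis, at B3LYP-D3(BJ)/def2-SVP. The saddle point carries a bond order of 0.42 for C9-C2 at the transition state, a bond order of 0.22 for C9-C3 and a bond order of 1.38 for C3-C2. How far have the new bonds come? C9-C2 stands at 41% of its change in bond order, and C9-C3 stands at 22% of its change in bond order. The two forming bonds have made 31% of their change in bond order on average. The blind forecast that the transition state would be early holds: this is an early transition state.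

Which way does charge run between the partners? Partner B has given up 0.17 e of charge at the transition state, and partner A has taken up 0.17 e of charge at the transition state. On the orbital side, the gap from the HOMO of partner A to the LUMO of partner B at B3LYP-D3(BJ)/def2-SVP, 6.7 eV, is larger than the gap from the HOMO of partner B to the LUMO of partner A at B3LYP-D3(BJ)/def2-SVP, 4.1 eV.

Energies next, with the convention stated once: barriers are counted from the complex of the two partners; unless something else is named they are given in electronic energy, in the gas phase, at ωB97M-V/def2-TZVP//B3LYP-D3(BJ)/def2-SVP. What does it cost to bring each partner into shape? The electronic distortion energy of partner B at B3LYP-D3(BJ)/def2-SVP in the gas phase, 6.1 kcal/mol, is larger than that of partner A, 1.2 kcal/mol. Against that cost stands an electronic interaction energy of -8.4 kcal/mol between the two distorted partners at the transition state at B3LYP-D3(BJ)/def2-SVP in the gas phase. Between the two ends of the path the calculation has a -40.5 kcal/mol reaction energy in electronic energy between the minima at the two ends of the path at ωB97M-V/def2-TZVP//B3LYP-D3(BJ)/def2-SVP in the gas phase.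

And the climb itself? The calculation puts it at a 9.2 kcal/mol barrier in electronic energy above the complex of the two partners at ωB97M-V/def2-TZVP//B3LYP-D3(BJ)/def2-SVP in the gas phase. The blind forecast of 10.0 kcal/mol for the barrier in electronic energy above the complex of the two partners at ωB97M-V/def2-TZVP//B3LYP-D3(BJ)/def2-SVP in the gas phase came out 0.8 kcal/mol too high, which counts as a hit.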